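Two bonds have to break in `CCS[C@H]1C[C@H:3]2[CH:2]=[N:1][C@@H:7]1[N:5]=[N:4]2>>CCS[C@H]1C[CH:3]=[CH:2][N:1]=[CH:7]1.[N:4]#[N:5]`: C3-N4 and N5-C7. No bond is drawn as forming. The step drawn here, read from left to right, is a retro-Diels-Alder loss of dinitrogen from the bridged adduct of an azine and an alkene or allene.

Reading the reactant, `CCS[C@H]1C[C@H:3]2[CH:2]=[N:1][C@@H:7]1[N:5]=[N:4]2`: C3 and C7 are the two bridgeheads, and three bridges link them. One bridge runs through N4 and N5, with a double bond between the two nitrogens. A second runs through C2 and N1, again with a double bond between its two atoms. The third is made of two carbons: a methylene carbon bonded to C3, and the carbon bearing the ethylthio group, which is bonded to C7. Any two bridges make up a six-membered ring.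

On the other side of the arrow stand `CCS[C@@H]1[CH:7]=[N:1][CH:2]=[CH:3]C1` and `[N:4]#[N:5]`. Dinitrogen carries off N4 and N5. The six-membered ring that stays holds C3, C2, N1 and C7 plus the two carbons of the third bridge. In that ring, C3-C2 rises to a double bond, C7-N1 rises to a double bond, and N1-C2 drops to a single bond. N4-N5 is drawn double in the reactant and triple in dinitrogen. C3 and C7 each keep their hydrogen, and the carbon with the ethylthio group keeps its neighbours as drawn.

Conventions for these notes: energies are given in electronic energy at B3LYP-D3(BJ)/def2-SVP in the gas phase and a barrier is counted from the minimum at the reactant end of the path, unless something else is named. Likewise, bond orders are Wiberg bond orders in the IAO basis.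

The two bonds to watch on the path are C3-N4 and N5-C7. Once 25% of the stretch of the path in which the bonds change lies behind, the electronic energy at B3LYP-D3(BJ)/def2-SVP in the gas phase has come to 6.7 kcal/mol above the minimum at the reactant end of the path; C3-N4 measures 1.83 Å (bond order 0.59), N5-C7 measures 1.78 Å (0.61).

Where does the transition state lie? The transition state is reached at 26% of the stretch of the path in which the bonds change. Early or late is judged here by the bond orders: on average the two breaking bonds have come 37% of their way at the transition state (early under 40%, late over 60%), which makes it early; the place on the way, in per cent of the stretch, is a second measure. C3-N4 and N5-C7 are about equally far along at the transition state.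

How high is the climb from `CCS[C@H]1C[C@H]2C=N[C@@H]1N=N2`? The calculation gives a barrier of 6.7 kcal/mol at B3LYP-D3(BJ)/def2-SVP in the gas phase, in electronic energy, above the minimum at the reactant end of the path. Right beside it stands a barrier of 10.0 kcal/mol at ωB97M-V/def2-TZVP//B3LYP-D3(BJ)/def2-SVP in the gas phase, in electronic energy, above the minimum at the reactant end of the path. The path has a single stage.

What do C3-N4 and N5-C7 look like around the middle of the stretch? Once 49% of the stretch of the path in which the bonds change lies behind, the electronic energy at B3LYP-D3(BJ)/def2-SVP in the gas phase has come to 0.5 kcal/mol below the minimum at the reactant end of the path; C3-N4 measures 2.07 Å (bond order 0.27), N5-C7 measures 2.01 Å (0.30).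

Now take C3-N4 and N5-C7 once more. Once 99% of that stretch lies behind, the energy has come to -23.8 kcal/mol; C3-N4 measures 2.56 Å (bond order 0.05), N5-C7 measures 2.45 Å (0.05).

The path goes on beyond the point at 99% of that stretch: the energy there is still 11.1 kcal/mol above the minimum at the product end of the path. The path as a whole has a reaction energy of -34.9 kcal/mol at B3LYP-D3(BJ)/def2-SVP in the gas phase, in electronic energy, between the minima at the two ends of the path.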